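On the left of `C=CC[N:8]=[N+:6]=[N-:3].C[C:9]#[C:1]c1ccco1>>C=CC[n:8]1[n:6][n:3][c:1](-c2ccco2)[c:9]1C`, N8 of the azide bears an allyl group, N3 is the terminal nitrogen, and the alkyne carbons C9 and C1 bear a methyl group and a furan ring. As drawn, from left to right, this step is a 1,3-dipolar cycloaddition of an azide to an alkyne. Two bonds form, N8-C9 and N3-C1, and they close a ring of five atoms: N8, N6, N3, C1 and C9.

The forecaster reasoned that neither the methyl group nor the furan ring would withdraw electrons strongly, so the barrier should stay high. The methyl group on C9 was expected to hamper the approach to N8. Bending the azide and the alkyne should also cost distortion energy. The forecaster concluded that the barrier would lie slightly above that of a terminal alkyne. For the overall change, the forecaster expected a strongly negative reaction energy. Two new sigma bonds would replace one alkyne pi bond and one nitrogen-nitrogen pi bond, and the triazole ring should add stabilisation. The forecaster thought that a fully substituted ring would temper this release.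

The setting, unless another is named: electronic energy, ωB97M-V/def2-TZVP//B3LYP-D3(BJ)/def2-SVP, the gas phase, with a barrier measured from the separated molecules. The saddle point carries an 18.7 kcal/mol barrier in electronic energy above the separated molecules at ωB97M-V/def2-TZVP//B3LYP-D3(BJ)/def2-SVP in the gas phase. The blind forecast of 25.0 kcal/mol for the barrier in electronic energy above the separated molecules at ωB97M-V/def2-TZVP//B3LYP-D3(BJ)/def2-SVP in the gas phase was 6.3 kcal/mol too high.

Zero-point energy comes first in the series of energy kinds, giving a 19.7 kcal/mol barrier in electronic energy with zero-point energy above the separated molecules at ωB97M-V/def2-TZVP//B3LYP-D3(BJ)/def2-SVP in the gas phase. On the reference geometry's own level, going from electronic energy to electronic energy with zero-point energy at B3LYP-D3(BJ)/def2-SVP in the gas phase moves the barrier, counted from the separated molecules, by 1.0 kcal/mol: the two values count as about the same. Enthalpy then gives a 19.1 kcal/mol barrier in enthalpy above the separated molecules at ωB97M-V/def2-TZVP//B3LYP-D3(BJ)/def2-SVP in the gas phase. Its step from the bare energy is equally plain: going from electronic energy to enthalpy at B3LYP-D3(BJ)/def2-SVP in the gas phase moves the barrier, counted from the separated molecules, by 0.4 kcal/mol: the two values count as about the same. The free energy of activation is the difference in free energy between the saddle point and the reactants in their standard state, the enthalpy of activation minus the temperature times the entropy of activation. Here the calculation arrives at a 34.0 kcal/mol barrier in free energy (harmonic, 1 atm) above the separated molecules at ωB97M-V/def2-TZVP//B3LYP-D3(BJ)/def2-SVP in the gas phase. The corresponding step is clear as well: going from electronic energy to free energy (harmonic, 1 atm) at B3LYP-D3(BJ)/def2-SVP in the gas phase raises the barrier, counted from the separated molecules, by 15.3 kcal/mol. Treating the low modes after Grimme gives a 34.0 kcal/mol barrier in free energy (low modes after Grimme, 1 atm) above the separated molecules at ωB97M-V/def2-TZVP//B3LYP-D3(BJ)/def2-SVP in the gas phase. A change of standard state brings a 32.1 kcal/mol barrier in free energy (harmonic, 1 M) above the separated molecules at ωB97M-V/def2-TZVP//B3LYP-D3(BJ)/def2-SVP in the gas phase, with its low-mode counterpart at a 32.1 kcal/mol barrier in free energy (low modes after Grimme, 1 M) above the separated molecules at ωB97M-V/def2-TZVP//B3LYP-D3(BJ)/def2-SVP in the gas phase. For that standard state, going from electronic energy to free energy (harmonic, 1 M) at B3LYP-D3(BJ)/def2-SVP in the gas phase raises the barrier, counted from the separated molecules, by 13.4 kcal/mol.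

Now the level of theory. Level after level on the same structures (the saddle point and the minima on both sides, from B3LYP-D3(BJ)/def2-SVP), the barrier in electronic energy above the separated molecules in the gas phase reads 12.9 kcal/mol at B3LYP-D3(BJ)/def2-SVP, 13.0 kcal/mol at PBE0-D3(BJ)/def2-SVP, 18.8 kcal/mol at ωB97X-D/6-311+G(d,p) and 18.7 kcal/mol at ωB97M-V/def2-TZVP. Taken singly, with B3LYP-D3(BJ)/def2-SVP as the reference, PBE0-D3(BJ)/def2-SVP//B3LYP-D3(BJ)/def2-SVP moves the barrier, counted from the separated molecules, by no more than 0.1 kcal/mol, in electronic energy in the gas phase: the two values count as about the same. In the next comparison, with B3LYP-D3(BJ)/def2-SVP as the reference, ωB97X-D/6-311+G(d,p)//B3LYP-D3(BJ)/def2-SVP gives a barrier, counted from the separated molecules, that is 5.9 kcal/mol higher, in electronic energy in the gas phase.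

The step ends with a -71.6 kcal/mol reaction energy in electronic energy between the minima at the two ends of the path at ωB97M-V/def2-TZVP//B3LYP-D3(BJ)/def2-SVP in the gas phase. The geometry's own level has a -69.1 kcal/mol reaction energy in electronic energy between the minima at the two ends of the path at B3LYP-D3(BJ)/def2-SVP in the gas phase. The two sides also differ by a -75.9 kcal/mol reaction energy in electronic energy between the separate, relaxed molecules of the two sides at ωB97M-V/def2-TZVP//B3LYP-D3(BJ)/def2-SVP in the gas phase. The blind forecast of -55.0 kcal/mol for the reaction energy in electronic energy between the separate, relaxed molecules of the two sides at ωB97M-V/def2-TZVP//B3LYP-D3(BJ)/def2-SVP in the gas phase was 20.9 kcal/mol too high.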